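`C[CH:1]=[C:8](O)O.C=[CH:4][O:3]C`

You start with a ring of four atoms at the saddle point: C1, C8, O3 and C4, the reacting atoms of this reaction, `C[CH:1]=[C:8](O)O.C=[CH:4][O:3]C>>C=[CH:4][CH:1](C)[C:8](O)(O)[O:3]C`. A carbon-carbon bond forms, a carbon-oxygen bond forms, a carbon-oxygen bond breaks and a carbon-carbon double bond becomes a single bond: this step and the other members of its class, steps that start from two molecules, taken from a public data set and computed anew, share this pattern of bonds. The sorting looks at the changing bonds and at which of them share an atom, at nothing beyond in the molecules; the members hold up to 10 non-hydrogen atoms.

What are the two molecules? On the left of the arrow stands an enediol: C1 and C8 share the carbon-carbon double bond, C8 carries two hydroxyl groups, and C1 carries a methyl group and one hydrogen. Beside it stands methyl vinyl ether, where C4 is the inner vinyl carbon: it carries one hydrogen, a methylene end through its double bond, and O3, and O3 in turn carries the methyl group of the ether. Which bonds change, and between which atoms? You can read them straight from the labels. C4-C1 forms, joining the vinyl carbon of the ether to the methyl-bearing carbon of the enediol. O3-C8 forms, joining the ether oxygen to the carbon with the two hydroxyl groups. C4-O3 breaks, the bond that held the ether oxygen on the vinyl carbon. C8-C1 drops to a single bond. And what do you get? An open chain: C1 now bears a vinyl group through C4, and C8 bears three oxygens, the two hydroxyl groups and the methoxy group through O3.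

One level throughout, B3LYP-D3(BJ)/def2-SVP, geometries and harmonic frequencies included; 298.15 K, ideal gases at 1 atm each; in this class two molecules meet at the saddle point; each barrier is taken from the separated molecules. A free energy of activation holds more than the electronic barrier: the changes in zero-point energy and thermal enthalpy, and the entropy change times minus the temperature. This step's barrier is 47.8 kcal/mol in electronic energy and 60.6 kcal/mol in free energy: a correction of +12.8 kcal/mol. Taken alone the entropy term amounts to +13.5 kcal/mol; joining two freely moving molecules into one unit at the saddle point trades translation and rotation for vibration. Over 170 counted steps of the class: a median correction of +12.6 kcal/mol, +9.8 kcal/mol to +14.2 kcal/mol for four in five; this step's correction lies inside that range. An estimate for a further step of the class: its electronic barrier and 12.6 kcal/mol on top, give or take 2.8 kcal/mol; at least four counted steps in five bear that out. 47.8 kcal/mol plus 12.6 kcal/mol makes 60.4 kcal/mol; computed: 60.6 kcal/mol; the gap, 0.2 kcal/mol, lies inside the margin.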